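`CC(C)[C:4](C)=[C:6]=O.[CH2:8]=[O:7]>>CC(C)[C@@:4]1(C)[C:6](=O)[O:7][CH2:8]1`

`C[C:4](Cl)=[C:6]=O.[CH2:8]=[O:7]>>C[C@@:4]1(Cl)[C:6](=O)[O:7][CH2:8]1`

The pair shown is made of two reactions of a single class: from left to right as drawn, a [2+2] cycloaddition of a ketene with a carbonyl compound to a beta-lactone each time.

The isopropyl member and the chloro member share one carbonyl partner on the left-hand side, formaldehyde, with C8 double-bonded to O7. Beside it stands a ketene in each case, with C4 double-bonded to C6 and C6 carrying the ketene oxygen. Each right-hand side is one molecule, and its ring has four members. The ring runs C4, C8, O7, C6 and back to C4. It holds two bonds that the left-hand side lacks: C4-C8 forms and C6-O7 forms. No pair of atoms is parted, yet one bond of each reacting double bond is gone: C4-C6 drops to a single bond, and C8-O7 drops to a single bond. The one group changed is on C4, an atom whose bonds change: an isopropyl group in the isopropyl member, a chlorine atom in the chloro member. It stands on C4 on both sides of each reaction, and on the right-hand side C4 is a ring atom.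

A reaction energy is, for both members, the difference between the separate, relaxed molecules of the two sides, left-hand side subtracted from right-hand side; the reaction energies compared are electronic ones, from the single level B3LYP-D3(BJ)/def2-SVP; the same structures, those optimised in the gas phase, are used in both media; lower means more negative or less positive, and a lower member is named only where the two differ by more than 1.0 kcal/mol.

The reaction energies in the gas phase are -39.2 kcal/mol (the isopropyl member) and -42.1 kcal/mol (the chloro member), so that the chloro member lies 2.9 kcal/mol lower.

The isopropyl member's reaction energy in a conductor-like polarizable continuum model of acetonitrile amounts to -39.9 kcal/mol, the chloro member's to -43.1 kcal/mol; the two differ by 3.2 kcal/mol, with the chloro member the lower.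

On paper, the chloro member's reaction forwards and the isopropyl member's backwards add up to an exchange, whose energy is the chloro member's reaction energy less the isopropyl member's.

Putting the conductor-like model of acetonitrile in place of the gas phase shifts the isopropyl member's reaction energy by -0.7 kcal/mol and the chloro member's by -1.0 kcal/mol; with its sign, the difference is -2.9 kcal/mol before and -3.2 kcal/mol after the change, 0.3 kcal/mol apart.

For 461 pairs from 357 reactions of the class, the median sizes are 0.5 kcal/mol for the shift of a reaction energy and 0.3 kcal/mol for the change of a difference; in eight pairs out of ten the change stays at 0.8 kcal/mol or less; for the 393 pairs that can be ranked in the gas phase, the ranking in the conductor-like model of acetonitrile is the same in 383, reversed in none and too close to call in 10; that count includes this pair.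

Looking ahead to the next pair of this class, take the difference as it stands in the gas phase and use that value in the conductor-like model of acetonitrile: eight pairs out of ten stay within 0.8 kcal/mol; the ranking is kept in 383 of 393 ranked pairs; the 0.3 kcal/mol of a difference compares with 0.5 kcal/mol for a reaction energy on its own: larger, though not double; the counts compare one setting with the other and give no verdict on the continuum model.

This pair's own difference changes by 0.3 kcal/mol between the two settings, within the rule's 0.8 kcal/mol; the chloro member stays the lower member, in the gas phase and in the conductor-like model of acetonitrile.

How often such an estimate holds was counted on some computed cases of the class; for further cases it may hold less often.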